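Which bonds change when this molecule closes its ring, and what becomes of its barrier?

Let us take it from the drawing: `CCS[C:4]([N-:8][N+:5]#[C:3]C)=[O:6]>>CCS[c:4]1[n:8][n:5][c:3](C)[o:6]1`. The step drawn here, read from left to right, is a ring closure of an N-acyl nitrile imine to a 1,3,4-oxadiazole.

On the left, C3 carries a methyl group and is joined by a triple bond to N5, which bears a formal positive charge. N5 is bonded to N8, which bears a formal negative charge, and N8 is bonded to C4. C4 carries an ethylthio group and a double bond to O6. The one bond that forms is C3-O6, and it closes a five-membered ring of C3, N5, N8, C4 and O6. Written with localised double bonds, the product has these changes: C4-O6 drops to a single bond, N8-C4 rises to a double bond, and C3-N5 drops to a double bond. The product bears no formal charges.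

Every barrier is taken from the reactant at its lowest located minimum; no structure was relaxed in a solvent model: each such model acts on the gas-phase geometries as they are; the level is B3LYP-D3(BJ)/def2-SVP throughout, and the kind of energy is electronic. In the gas phase this step's barrier is 9.6 kcal/mol; in a conductor-like polarizable continuum model of toluene it is 10.6 kcal/mol, and the shift is +1.0 kcal/mol. Among the steps counted for the class, 134 in all, the barrier shifts by a median of +0.8 kcal/mol, in eight of ten steps by +0.3 kcal/mol to +1.0 kcal/mol; this step, itself counted, lies at the upper edge of that span. As for a further step of this class, to get the barrier in the conductor-like model of toluene, add 0.8 kcal/mol to the one in the gas phase; the margin that goes with the estimate is 0.5 kcal/mol (so far does the span reach from its median); what the margin covers is the shift's spread among the counted steps, not a model's error; the margin of this class is larger than half of its median shift (0.5 kcal/mol against 0.8 kcal/mol): in eight of ten counted steps the barrier shifts the same way, by +0.3 kcal/mol at one end and +1.0 kcal/mol at the other. Worked through for this step, 9.6 kcal/mol plus 0.8 kcal/mol equals 10.4 kcal/mol, and the calculation in the conductor-like model of toluene has 10.6 kcal/mol, a distance of 0.2 kcal/mol, inside the margin; without the 0.8 kcal/mol of the rule the gap is 1.0 kcal/mol.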